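`O=[N+]([O-])c1ccc([C:2]#[C:8][CH2:4][O:3][CH:5]=[CH2:7])cc1`

How far along its path does the saddle point of this rearrangement lie, and where does that place the step among the steps of its class?

The ring of reacting atoms at the saddle point has six members, C2, C8, C4, O3, C5 and C7, and they are marked in the reaction as drawn: `O=[N+]([O-])c1ccc([C:2]#[C:8][CH2:4][O:3][CH:5]=[CH2:7])cc1>>O=[N+]([O-])c1ccc([C:2]([CH2:7][CH:5]=[O:3])=[C:8]=[CH2:4])cc1`.

The step drawn here, read from left to right, is a propargyl Claisen-type [3,3]-sigmatropic rearrangement to an allene.

The reactant is an ether. O3 links a vinyl group, made up of C5 and C7, to the methylene carbon C4. C4 is bonded to the alkyne carbon C8, and the triple bond C8-C2 runs on to C2, which carries a benzene ring with a nitro group para to C2. C7, the outer end of the vinyl group, is a methylene end with two hydrogens. C5 carries one hydrogen, C4 carries two, and C8 carries none. Of the reacting atoms, C2 alone bears a group outside the ring that they make at the saddle point.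

In this step one new single bond forms and one breaks. C7-C2 forms, joining the outer end of the vinyl group to the alkyne carbon that holds the nitrophenyl group. O3-C4 breaks, and the ether link to the methylene carbon is lost. The other four bonds of the ring change their order. C5-O3 rises to a double bond, and C5 is then the carbonyl carbon of an aldehyde. C7-C5 drops to a single bond. C4-C8 rises to a double bond, and C8-C2 drops to a double bond.

The product is an allene: C2, C8 and C4 stand in a row joined by two double bonds, with C4 as its methylene end and C8 as its middle carbon. C2 holds the nitrophenyl group and C7, and C7 is now a methylene carbon between C2 and the aldehyde carbon C5. O3, the ether oxygen of the reactant, is the aldehyde oxygen of the product. The benzene ring and the nitro group stand outside the ring of reacting atoms, and they are drawn alike on both sides of the reaction.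

Counted from the minimum at the reactant end of the path, the energies are electronic, at B3LYP-D3(BJ)/def2-SVP in the gas phase; how far a bond has come is measured by the share made of its change in Wiberg bond order from end to end of the path.

The barrier comes to 28.2 kcal/mol, the reaction energy to -21.3 kcal/mol.

The saddle point in numbers: C7-C2 2.21 Å (bond order 0.33) and O3-C4 1.82 Å (bond order 0.50).

The 120 steps of its class, computed alike, have a median of 38% for how far the two forming and breaking bonds have come at the saddle point, and eight of ten lie between 32% and 41%; here it is 40% on the mean: this step lies at the upper edge of that span, within a point of its end.

Up to a reaction energy of -24.9 kcal/mol, their median, these steps make up the more downhill half, with saddle points at a median of 37%; the other half at 40%: in this class the bonds have come less far at the saddle points of the more downhill steps; this step is of the less downhill half.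

Its class beside two others computed alike, in the order of their median reaction energies; each gives that median and the median of how far the bonds have come at the saddle points: 46 steps of the kind a 1,3-dipolar cycloaddition of a nitrile ylide to an alkyne: -91.5 kcal/mol, 16%; this step's own class, 120 steps: -24.9 kcal/mol, 38%; 54 steps of the kind an ester pyrolysis (syn elimination of an acid from a carboxylic or carbonic ester): +9.6 kcal/mol, 53%.

In this step's class the bonds have come within 6 points of the class's median in eight of ten or more of the steps: so much to allow for on a next step of the class; less far the more downhill that next step is.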